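Notes to self on the amino shift in `C[C:4](C)=[CH:8][NH:2][CH:1](C)[NH:5]C`, which gives `C[C:4](C)(/[CH:8]=[NH+:2]\[CH-:1]C)[NH:5]C`.

Start with what sits where. C1 is a carbon that carries a methyl group, one hydrogen and two nitrogens, N2 and N5. N5 is the nitrogen of a methylamino group. N2 bears one hydrogen and links C1 to C8. C8 has one hydrogen and is drawn with a double bond to C4, and C4 carries two methyl groups. In the product N5 is attached to C4, which then has four substituents other than hydrogen: the two methyl groups, C8 and N5. The product is drawn with a positive formal charge on N2 and a negative one on C1, and the double bond is drawn between C8 and N2.

The bookkeeping of the bonds is short. N5-C4 forms. C1-N5 breaks. C4-C8 drops to a single bond. The reacting atoms C1, N2, C8, C4 and N5 make a ring of five atoms at the saddle point.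

Now what a forecaster who saw only the structures made of this. The forecaster reasoned that nothing in the product quenches the two charges, so the step should be strongly uphill and the transition state should be late. The forecaster thought that the lone pair on N2 could push toward C1 as N5 leaves, so that stretching C1-N5 would be the easier part. It reasoned that the attack of N5 on C4 would be the harder part, since to the forecaster C4 was the nucleophilic end of the alkene and carried two methyl groups. C1-N5 was therefore expected to change before N5-C4. The forecaster pictured the path as two stages through one saddle point, with the loosening expected to come ahead of the closing. For the barrier the forecaster argued that the small ring, the lost conjugation and the charge separation without solvent should all push it up.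

Conventions before any number: unless something else is named, an energy here is an electronic energy at B3LYP-D3(BJ)/def2-SVP in the gas phase, and a barrier is counted from the minimum at the reactant end of the path. Also, bond orders are Wiberg bond orders in the IAO basis.

Now walk the path from the reactant end. What to look at is the pair of distances from N5, one to C4 and one to C1. In the calculation, at 25% of the stretch of the path in which the bonds change the electronic energy at B3LYP-D3(BJ)/def2-SVP in the gas phase is 62.2 kcal/mol above the minimum at the reactant end of the path, with N5-C4 at 1.89 Å (bond order 0.43), C1-N5 at 1.50 Å (0.92).

Next, go to the far end of the stretch and look at the same two distances again: at 100% of that stretch the energy is 59.6 kcal/mol, with N5-C4 at 1.47 Å (bond order 0.97), C1-N5 at 2.27 Å (0.12).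

Where is the saddle point between these? The transition state lies at 73% of the stretch of the path in which the bonds change. On its position, the blind forecast that the transition state would be late holds: judged by how far the bond changes have come, the transition state is late.

Which of the two bonds to N5 moves first? The forecast that C1-N5 would change before N5-C4 along the path does not hold: along the path C1-N5 lags behind N5-C4.

As for the number of stages, the forecast that the path would run in two stages does not hold: along the path the bonds change in one stage.

How high is the top? The path's own level yields a barrier in electronic energy above the minimum at the reactant end of the path at B3LYP-D3(BJ)/def2-SVP in the gas phase that comes to 70.0 kcal/mol. A single-point check on the same geometries has a barrier in electronic energy above the minimum at the reactant end of the path at ωB97M-V/def2-TZVP//B3LYP-D3(BJ)/def2-SVP in the gas phase that comes to 66.6 kcal/mol. Regarding the height, the blind forecast of 42.0 kcal/mol for the barrier in electronic energy above the minimum at the reactant end of the path at B3LYP-D3(BJ)/def2-SVP in the gas phase lies 28.0 kcal/mol under the calculated value.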